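`[CH3:6][OH:7].CC(C)(c1cccc(F)c1)[CH:3]=[O:8]`

Take the aldehyde partner first. Its carbonyl carbon, C3, carries one hydrogen and is joined to a quaternary carbon, and that carbon holds two methyl groups and a phenyl ring with fluorine meta to the point of attachment. The carbon next to the carbonyl therefore has no hydrogen of its own, and the only neighbours of C3 are its hydrogen, the quaternary carbon and O8. The other partner is the simplest alcohol: C6 carries three hydrogens and O7, and O7 carries H7. One of the hydrogens on C6 is named H6. Written out, the step is `[CH3:6][OH:7].CC(C)(c1cccc(F)c1)[CH:3]=[O:8]>>[CH2:6]=[O:7].CC(C)(c1cccc(F)c1)[CH2:3][OH:8]`.

Now read across the arrow. On the left stand an alcohol and an aldehyde, and on the right an aldehyde and an alcohol: the two partners have swapped oxidation levels. The one-carbon alcohol ends up as formaldehyde, `[CH2:6]=[O:7]`, and the aldehyde ends up as the primary alcohol `CC(C)([CH2:3][OH:8])c1cccc(F)c1`. Two hydrogens travel, and both go from the one-carbon alcohol to the aldehyde. H6 goes from carbon to carbon, C6 to C3, and H7 goes from oxygen to oxygen, O7 to O8. So H6-C6 and O7-H7 break, and H6-C3 and H7-O8 form, all in the same step. C6-O7 rises to a double bond, and C3-O8 drops to a single bond. The quaternary carbon, both methyl groups, the ring and its fluorine reappear unchanged on the right-hand side, and no bond to any of them is made or lost. A synthetic chemist reads this as a transfer hydrogenation with the one-carbon alcohol as the hydrogen source, with no metal and no base in the drawing: two neutral molecules hand over two hydrogens. What does that exchange cost?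

Energies are electronic, at B3LYP-D3(BJ)/def2-SVP; the barrier is counted from the complex of the two partners; each number in a solvent rests on single points at the gas-phase geometries and is set against the gas phase; 0.5 kcal/mol or less counts as about the same. For this handover of two hydrogens the calculation gives a barrier of 31.9 kcal/mol in the gas phase. Acetonitrile lowers the barrier by 0.1 kcal/mol in the conductor-like model and lowers it by 0.7 kcal/mol in SMD: the first counts as about the same as in the gas phase. Toluene leaves the barrier unchanged to the tenth of a kcal/mol in the conductor-like model and lowers it by 0.3 kcal/mol in SMD: both count as about the same as in the gas phase. Between the two solvents in the conductor-like model the barrier differs by 0.1 kcal/mol, which counts as about the same. By charge is meant the IAO charge. The named atoms are C3 and O8 of the aldehyde group, C6 and O7 of the one-carbon alcohol, and the hydrogens H7 and H6; at them H6-C6 and O7-H7 break, H6-C3 and H7-O8 form, C6-O7 rises to a double bond and C3-O8 drops to a single bond. The named atoms bear 0.28 e less charge, whatever its sign, at the transition state than at the reactant end of the path. Of every 100 steps computed alike whose named atoms bear over 0.10 e less charge, signs aside, at the transition state, acetonitrile in the conductor-like model lowers the barrier in 30, leaves it about the same in 35 and raises it in 35: this step is one of the 35 with about the same barrier; in SMD acetonitrile lowers this step's barrier.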